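`[C@@]12(C)O[C@H]3OC([C:1](=[CH2:4])[C@@H]4CC[C@H]([C@H](CC2)[C@]34O1)C)=O.[C:2](C)(C)C`

The bonds to watch are C4-C2 and C4-C1, in the reaction `[C@@]12(C)O[C@H]3OC([C:1](=[CH2:4])[C@@H]4CC[C@H]([C@H](CC2)[C@]34O1)C)=O.[C:2](C)(C)C>>[C@@H]12[C:1]([CH2:4][C:2](C)(C)C)C(O[C@H]3[C@@]42O[C@](C)(CC[C@H]4[C@@H](CC1)C)O3)=O`. C4-C2 forms, joining the methylene carbon C4 of the substrate to the radical carbon C2 of the tert-butyl radical. C4-C1 drops to a single bond, and as drawn nothing else is made or lost. The drawing shows an addition of a carbon radical to the methylene end of an alkene that bears a carbonyl group.

What has to be known about the reacting atoms? C4 carries two hydrogens and is bonded to C1 alone. C1 carries the carbonyl carbon of the ring ester group and a ring carbon. C2 carries three methyl groups. In the product C1 has three bonds to carbon and is the radical centre.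

Those are readings of a drawing, and they give no distance. How close must C2 come to C4 at the transition state? The computed structure has C4-C2 of length 2.36 Å at the saddle point, set beside C4-C2 measuring 1.56 Å at the product end of the path. And has the double bond C4-C1 changed at that point? Three lengths are needed to tell: the calculation returns C4-C1 of length 1.33 Å at the path's start, C4-C1 at 1.35 Å at the saddle point and C4-C1 at 1.48 Å at the product end of the path.

None of this says what the step costs in energy. For that, the zero is the two partners' complex, in gas-phase electronic energy. Energies and coordinates were produced by OrbMol v2 (a neural network potential). What is the barrier, then? The step has a barrier that comes to 1.1 kcal/mol. And how much energy lies between the two sides once C4-C2 has formed? The calculation reports a reaction energy that comes to -29.0 kcal/mol between the minima at either end. The start is one located arrangement of the partners, in one conformer, which need not be the lowest. The potential mimics ωB97M-V/def2-TZVPD.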